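`COC(=O)C[N+:7](=[CH2:2])[O-:3].CC(=O)O[CH:1]=[CH2:8]`

The ring where the bonds change has five atoms, C2, N7, O3, C1 and C8, and this reaction closes it: `COC(=O)C[N+:7](=[CH2:2])[O-:3].CC(=O)O[CH:1]=[CH2:8]>>COC(=O)C[N:7]1[CH2:2][CH2:8][C@@H:1](OC(C)=O)[O:3]1`. The step drawn here, read from left to right, is a 1,3-dipolar cycloaddition of a nitrone to an alkene. Partner A is `[CH2:2]=[N+:7]([O-:3])CC(=O)OC`, which bears C2, O3 and N7, and partner B is `[CH2:8]=[CH:1]OC(C)=O`, which bears C1 and C8.

Let me go round the ring with the drawing in hand. Two bonds form, C2-C8 and O3-C1, and they tie the two molecules into one. Nothing has to break completely: C2-N7 drops to a single bond, and C8-C1 drops to a single bond. N7-O3 is drawn as a single bond on both sides, and the formal charges on N7 and O3 are gone in the product. As for the groups, N7 carries a methylene that leads to the ester group, and C2 is a bare methylene end. On the other molecule, C8 is also a methylene end, while C1 holds the acetoxy group.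

That leaves several open questions for anyone planning to make this ring. Does an intermediate sit on the way? How long are the new bonds at the top of the pass, and how far has each one come? Which partner gives electrons to which? How high is the climb, what does it pay for, and where does the step end?

The path runs in one stage. This transition state is endo, with acetoxy as the reference group. The optimised structure has 2.14 Å for C2-C8 and 2.19 Å for O3-C1 at the transition state. For scale, the finished ring has C2-C8 at 1.53 Å at the product end of the path and O3-C1 at 1.41 Å.

How far has each new bond come? The charges are IAO charges and the bond orders are of Wiberg's kind, in the IAO basis, at B3LYP-D3(BJ)/def2-SVP. Here, the bond order of O3-C1 at the transition state, 0.30, is smaller than that of C2-C8, 0.42. C2-C8 stands at 42% of its change in bond order at the transition state, and O3-C1 stands at 31% of its change in bond order. The bonds of the starting molecules stand at C2-N7 with a bond order of 1.37, C8-C1 with a bond order of 1.50 and N7-O3 with a bond order of 1.21. The two forming bonds have made 36% of their change in bond order on average, and this is an early transition state.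

Now for the electrons. Two orbital pairings are on offer, and the gap from the HOMO of partner A to the LUMO of partner B at B3LYP-D3(BJ)/def2-SVP, 5.6 eV, is smaller than the gap from the HOMO of partner B to the LUMO of partner A at B3LYP-D3(BJ)/def2-SVP, 6.3 eV. At the same point on the path, the partners carry a net charge of -0.01 e on partner A at the transition state and a net charge of 0.01 e on partner B at the transition state.

For the height of the pass, unless something else is named, barriers are counted from the separated molecules and given in electronic energy, in the gas phase, at ωB97X-D/def2-TZVP//B3LYP-D3(BJ)/def2-SVP. The climb comes out as a barrier of 14.5 kcal/mol above the separated molecules, in electronic energy at ωB97X-D/def2-TZVP//B3LYP-D3(BJ)/def2-SVP in the gas phase.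

What does it cost to bend each partner into shape? In the calculation, the electronic distortion energy of partner B at B3LYP-D3(BJ)/def2-SVP in the gas phase, 12.3 kcal/mol, is smaller than that of partner A, 14.4 kcal/mol. Paying that bill against the contact between the partners, the 14.4 kcal/mol of electronic energy to distort partner A, the 12.3 kcal/mol of electronic energy to distort partner B and the electronic interaction energy of -21.2 kcal/mol between them add up to the barrier of 5.5 kcal/mol in electronic energy above the separated molecules at B3LYP-D3(BJ)/def2-SVP in the gas phase.

The step ends with a reaction energy that comes to -38.7 kcal/mol between the separate, relaxed molecules of the two sides, in electronic energy at ωB97X-D/def2-TZVP//B3LYP-D3(BJ)/def2-SVP in the gas phase.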